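How high is the barrier of this step, and from where is it counted?

Let us start from the drawing. In `[N-:5]=[N+:6]=[N:7]c1c(F)c(F)c(F)c(F)c1F` the azide chain runs N5, N6, N7, and N7 carries the pentafluorophenyl ring. In `[CH2:8]=[CH:3]C(N)=O` C3 carries the amide group, and C8 is the methylene end. The bonds N7-C3 and N5-C8 form, while N7-N6 and C3-C8 each drop to a single bond. At the transition state, where the amide carbonyl group is s-cis to the reacting C3-C8 double bond, the reacting atoms form a ring of five atoms.

The step drawn here, read from left to right, is a 1,3-dipolar cycloaddition of an azide to an alkene.

The forecaster reasoned that the pentafluorophenyl ring would pull electron density from the azide and lower its orbitals. It expected the orbital interaction with the alkene to run in both directions. It also expected the amide's conjugation with the alkene to be partly sacrificed on the way up, adding to the climb. For the overall energy, the forecaster reasoned that two pi bonds would be traded for two new single bonds. It thought the azide would give up its stabilisation and that the ring closure should still release energy.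

Now we need a convention. Barriers are counted from the separated molecules; unless something else is named they are given in electronic energy, in the gas phase, at ωB97M-V/def2-TZVP//B3LYP-D3(BJ)/def2-SVP. For this saddle point the calculation gives a 13.8 kcal/mol barrier in electronic energy above the separated molecules at ωB97M-V/def2-TZVP//B3LYP-D3(BJ)/def2-SVP in the gas phase. Concerning the climb, the blind forecast of 19.0 kcal/mol for the barrier in electronic energy above the separated molecules at ωB97M-V/def2-TZVP//B3LYP-D3(BJ)/def2-SVP in the gas phase lies 5.2 kcal/mol over the calculated value. Across the whole step the calculation arrives at a reaction energy in electronic energy between the separate, relaxed molecules of the two sides at ωB97M-V/def2-TZVP//B3LYP-D3(BJ)/def2-SVP in the gas phase that comes to -30.7 kcal/mol. The blind forecast of -22.0 kcal/mol for the reaction energy in electronic energy between the separate, relaxed molecules of the two sides at ωB97M-V/def2-TZVP//B3LYP-D3(BJ)/def2-SVP in the gas phase lies 8.7 kcal/mol over the calculated value.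

Next, the starting point. The same saddle point also carries a 21.7 kcal/mol barrier in electronic energy above the complex of the two partners at ωB97M-V/def2-TZVP//B3LYP-D3(BJ)/def2-SVP in the gas phase. The gap between the two zeros can also be read at the level of the geometries. Counted from the complex of the two partners the barrier in electronic energy at B3LYP-D3(BJ)/def2-SVP in the gas phase is 10.0 kcal/mol higher than counted from the separated molecules. Keep basis-set superposition in mind: with a double-zeta basis, partners that sit close use each other's basis functions, so the complex and the saddle point both come out a few kcal/mol too low relative to the separated molecules.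

Now let us keep the geometries fixed and change the level of theory. The barrier in electronic energy above the separated molecules in the gas phase, always with the saddle point and the minima on both sides as optimised at B3LYP-D3(BJ)/def2-SVP, comes to 6.9 kcal/mol at B3LYP-D3(BJ)/def2-SVP, 12.7 kcal/mol at M06-2X/6-311+G(d,p), 11.5 kcal/mol at ωB97X-D/def2-SVP and 13.8 kcal/mol at ωB97M-V/def2-TZVP. Going from B3LYP-D3(BJ)/def2-SVP to M06-2X/6-311+G(d,p)//B3LYP-D3(BJ)/def2-SVP, in electronic energy in the gas phase, raises the barrier, counted from the separated molecules, by 5.8 kcal/mol. And going from B3LYP-D3(BJ)/def2-SVP to ωB97X-D/def2-SVP//B3LYP-D3(BJ)/def2-SVP, in electronic energy in the gas phase, raises the barrier, counted from the separated molecules, by 4.6 kcal/mol.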